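Start from the reaction as drawn, `COC[N:5]=[N+:7]=[N-:6].FC(F)(F)Oc1ccc([C:1]#[N:2])cc1>>COC[n:5]1[n:7][n:6][n:2][c:1]1-c1ccc(OC(F)(F)F)cc1`, and look at what sits on the reacting atoms. In the azide on the left, N5 carries a methoxymethyl group, bonded through its methylene carbon, whose other neighbour is the ether oxygen. In the second molecule, C1 is bonded to a benzene ring, and that ring carries a trifluoromethoxy group para to the cyano group. The step drawn here, read from left to right, is a 1,3-dipolar cycloaddition of an organic azide to a cyano group. What does the azide bring to the step? You have a chain of three nitrogens: N5 is double-bonded to N7, and N7 is double-bonded to N6. N7, in the middle, bears the formal plus charge, and N6, at the end, bears the formal minus charge. And the other partner? C1 and N2 share a triple bond, and N2 bears nothing else. Which atoms meet? N5 pairs with C1 and N6 pairs with N2, so two bonds form: N5-C1 and N6-N2. These new bonds close a five-membered ring of four nitrogens and one carbon, a tetrazole, and the formal charges are gone. N5-N7, N7-N6 and C1-N2, drawn double, double and triple on the left, now stand as bonds of that ring. N5 bears the methoxymethyl group, its neighbour C1 bears the substituted benzene ring, and N7, N6 and N2 bear no substituent. Both barriers are electronic energies in the gas phase, counted from the separated molecules, on geometries from B3LYP-D3(BJ)/def2-SVP. +4.7 kcal/mol: by so much this step's barrier moves from B3LYP-D3(BJ)/def2-SVP, 19.5 kcal/mol, to B3LYP-D3(BJ)/def2-TZVP, 24.2 kcal/mol. Eight of ten of the 31 steps of its class computed alike show a move between +4.5 kcal/mol and +7.5 kcal/mol, with a median of +5.4 kcal/mol: this step lies inside that span. What carries over to a next step computed alike is the barrier at B3LYP-D3(BJ)/def2-SVP plus the class's median, with an allowance of 2.1 kcal/mol, as an estimate of the barrier at B3LYP-D3(BJ)/def2-TZVP: the sum lay that near in eight of ten or more of the steps counted. Taken as it is, this step's barrier at B3LYP-D3(BJ)/def2-SVP misses the one at B3LYP-D3(BJ)/def2-TZVP by 4.7 kcal/mol; adding the median gives 24.9 kcal/mol and leaves 0.7 kcal/mol: within the allowance. This step is one of the 31 steps counted.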